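`N#CC[C:9](CC#N)=[O+:2][O-:8]`

Let us start with what is drawn. C9 carries two identical arms, each a methylene group ending in a cyano group, and it has a double bond to O2. O2 bears a formal plus charge and is joined to O8, which bears a formal minus charge. The whole reaction on the board is `N#CC[C:9](CC#N)=[O+:2][O-:8]>>N#CC[C:9]1(CC#N)[O:2][O:8]1`.

The step drawn here, read from left to right, is a closure of a carbonyl oxide to a dioxirane. C9-O8 forms, and C9-O2 drops to a single bond. The product holds a three-membered ring of one carbon and two oxygens.

What do we write on the board as the barrier of this one saddle point? Which kind of energy do we mean, and how far does the number move when we change that kind, or the level behind it?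

We fix our convention now: what follows is electronic energy at ωB97M-V/def2-TZVP on geometries from B3LYP-D3(BJ)/def2-SVP in the gas phase wherever nothing else is named, with each barrier counted from the reactant at its lowest located minimum. We begin our count with a barrier in electronic energy above the reactant at its lowest located minimum at ωB97M-V/def2-TZVP//B3LYP-D3(BJ)/def2-SVP in the gas phase that comes to 21.9 kcal/mol.

Now we walk through the kinds of energy. Zero-point energy is the vibrational energy that every molecule retains even in its lowest vibrational state. With that term in place, we arrive at a barrier in electronic energy with zero-point energy above the reactant at its lowest located minimum at ωB97M-V/def2-TZVP//B3LYP-D3(BJ)/def2-SVP in the gas phase that comes to 20.6 kcal/mol. As a shift, going from electronic energy to electronic energy with zero-point energy at B3LYP-D3(BJ)/def2-SVP in the gas phase lowers the barrier, counted from the reactant at its lowest located minimum, by 1.2 kcal/mol.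

Enthalpy comes next, with a barrier in enthalpy above the reactant at its lowest located minimum at ωB97M-V/def2-TZVP//B3LYP-D3(BJ)/def2-SVP in the gas phase that comes to 20.5 kcal/mol. Written as a shift, going from electronic energy to enthalpy at B3LYP-D3(BJ)/def2-SVP in the gas phase lowers the barrier, counted from the reactant at its lowest located minimum, by 1.4 kcal/mol.

Then comes free energy, and the step shows a barrier in free energy (harmonic, 1 atm) above the reactant at its lowest located minimum at ωB97M-V/def2-TZVP//B3LYP-D3(BJ)/def2-SVP in the gas phase that comes to 20.8 kcal/mol. In the same terms, going from electronic energy to free energy (harmonic, 1 atm) at B3LYP-D3(BJ)/def2-SVP in the gas phase lowers the barrier, counted from the reactant at its lowest located minimum, by 1.1 kcal/mol.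

We turn to the treatment of the low modes, where we find a barrier in free energy (low modes after Grimme, 1 atm) above the reactant at its lowest located minimum at ωB97M-V/def2-TZVP//B3LYP-D3(BJ)/def2-SVP in the gas phase that comes to 20.8 kcal/mol. On the shift side, going from electronic energy to free energy (low modes after Grimme, 1 atm) at B3LYP-D3(BJ)/def2-SVP in the gas phase lowers the barrier, counted from the reactant at its lowest located minimum, by 1.1 kcal/mol.

The standard state is the last thing we vary. The harmonic treatment brings a barrier in free energy (harmonic, 1 M) above the reactant at its lowest located minimum at ωB97M-V/def2-TZVP//B3LYP-D3(BJ)/def2-SVP in the gas phase that comes to 20.8 kcal/mol. Its shift is plain too: going from electronic energy to free energy (harmonic, 1 M) at B3LYP-D3(BJ)/def2-SVP in the gas phase lowers the barrier, counted from the reactant at its lowest located minimum, by 1.1 kcal/mol. With the low modes treated after Grimme, we write down a barrier in free energy (low modes after Grimme, 1 M) above the reactant at its lowest located minimum at ωB97M-V/def2-TZVP//B3LYP-D3(BJ)/def2-SVP in the gas phase that comes to 20.8 kcal/mol. Once again as a shift, going from electronic energy to free energy (low modes after Grimme, 1 M) at B3LYP-D3(BJ)/def2-SVP in the gas phase lowers the barrier, counted from the reactant at its lowest located minimum, by 1.1 kcal/mol.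

Now we hold the geometries fixed and vary the level, and the barrier in electronic energy above the reactant at its lowest located minimum in the gas phase, always with the saddle point and the minima on both sides as optimised at B3LYP-D3(BJ)/def2-SVP, comes to 24.8 kcal/mol at B3LYP-D3(BJ)/def2-SVP, 24.4 kcal/mol at M06-2X/6-311+G(d,p), 24.6 kcal/mol at M06-2X/6-31G(d), 24.4 kcal/mol at M06-2X/def2-TZVP and 21.9 kcal/mol at ωB97M-V/def2-TZVP. Set beside the geometry's own level, in electronic energy in the gas phase, the change from B3LYP-D3(BJ)/def2-SVP to M06-2X/6-31G(d)//B3LYP-D3(BJ)/def2-SVP moves the barrier, counted from the reactant at its lowest located minimum, by 0.1 kcal/mol, which counts as about the same. Likewise, in electronic energy in the gas phase, the change from B3LYP-D3(BJ)/def2-SVP to M06-2X/6-311+G(d,p)//B3LYP-D3(BJ)/def2-SVP moves the barrier, counted from the reactant at its lowest located minimum, by 0.4 kcal/mol, which counts as about the same. The third comparison runs the same way: in electronic energy in the gas phase, the change from B3LYP-D3(BJ)/def2-SVP to M06-2X/def2-TZVP//B3LYP-D3(BJ)/def2-SVP moves the barrier, counted from the reactant at its lowest located minimum, by 0.4 kcal/mol, which counts as about the same.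

Where does the step lead? The path carries a -22.7 kcal/mol reaction energy in electronic energy between the minima at the two ends of the path at B3LYP-D3(BJ)/def2-SVP in the gas phase. The step has a -28.6 kcal/mol reaction energy in electronic energy between the minima at the two ends of the path at ωB97M-V/def2-TZVP//B3LYP-D3(BJ)/def2-SVP in the gas phase.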